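The bonds to be made and broken carry their atom labels in the reaction as drawn: `C[C:7](Cl)=[C:1]=O.CC(C)[CH:8]=[C:3]=O>>CC(C)[C@@H:8]1[C:1](=O)[C@@:7](C)(Cl)[C:3]1=O`. The step drawn here, read from left to right, is a [2+2] cycloaddition of two ketenes to a cyclobutane-1,3-dione. Two bonds have to be made, C7-C3 and C1-C8, and each joins a carbon of one ketene to a carbon of the other. No bond is broken outright. C7-C1 drops to a single bond, and C8-C3 drops to a single bond. On the left stand two ketenes. In `C[C:7](Cl)=[C:1]=O`, C7 carries a methyl group and a chlorine atom and is double-bonded to C1, which carries the oxygen. In `CC(C)[CH:8]=[C:3]=O`, C8 carries an isopropyl group and a hydrogen atom and is double-bonded to C3, which carries the oxygen. On the right stands a single molecule, `CC(C)[C@H:8]1[C:3](=O)[C@:7](C)(Cl)[C:1]1=O`, with a four-membered ring of carbon atoms running C1, C7, C3, C8. C1 and C3 are its two carbonyl carbons, each bonded to C7 and to C8. C7 and C8 are stereocentres, each drawn with a defined configuration. The geometries come from B3LYP-D3(BJ)/def2-SVP and stay the same at both levels; each reaction energy is taken between the separate, relaxed molecules of the two sides; all energies are electronic energies in the gas phase. For this step the calculation gives a reaction energy of -29.2 kcal/mol at B3LYP/def2-SVP and of -36.1 kcal/mol at B3LYP-D3(BJ)/def2-SVP, a shift of -6.9 kcal/mol. In this class, with 52 steps counted, the shift has its median at -7.3 kcal/mol; -7.9 kcal/mol to -5.2 kcal/mol holds eight of ten; this step is among those counted and lies inside that span. With a further step of this class in hand, the class's rule gives its reaction energy at B3LYP-D3(BJ)/def2-SVP as the one at B3LYP/def2-SVP less 7.3 kcal/mol, usually to within 2.1 kcal/mol (how far the span above reaches from its median); the margin tells how well the one level can stand in for the other in this class, not how accurate either is. On this step: -29.2 kcal/mol less 7.3 kcal/mol gives -36.5 kcal/mol; the value computed at B3LYP-D3(BJ)/def2-SVP is -36.1 kcal/mol; the difference, 0.4 kcal/mol, is inside the margin.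

How often such an estimate holds was counted on some computed cases of the class; for further cases it may hold less often.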